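Which bonds have to be made and broken in `[CH3:3][OH:4].Clc1cccc(C[CH:1]=[O:8])c1>>[CH2:3]=[O:4].Clc1cccc(C[CH2:1][OH:8])c1`, how high is the barrier of this step, and what does that say for a next step of its class? As drawn, from left to right, this step is an uncatalysed transfer of two hydrogens from an alcohol to a carbonyl group. H3-C1 and H4-O8 have to be made, H3-C3 and O4-H4 have to be broken, and two further bonds change their order: C3-O4 rises to a double bond and C1-O8 drops to a single bond. The alcohol is methanol, `[CH3:3][OH:4]`. Its carbon, C3, bears three hydrogens, of which H3 is the one that reacts, and its oxygen, O4, bears H4. The carbonyl partner is the aldehyde `[O:8]=[CH:1]Cc1cccc(Cl)c1`. Its carbonyl carbon, C1, bears one hydrogen and a methylene group, and its oxygen, O8, is bonded to C1 alone. The methylene group links C1 to a benzene ring, and that six-membered ring carries a chlorine atom meta to the side chain. As drawn, no bond of the ring, of the chlorine atom or of the methylene group changes. All four species are neutral, and no further molecule appears in the equation. Methanol gives up one hydrogen from each of its two heavy atoms, and the aldehyde takes one onto each of the two atoms of its carbonyl group. H3 passes between two carbon atoms and H4 between two oxygen atoms. New in the products are the carbon-oxygen double bond of formaldehyde, `[CH2:3]=[O:4]`, whose C3 now bears two hydrogens, and the hydroxyl group of `[OH:8][CH2:1]Cc1cccc(Cl)c1`, whose C1 now bears two hydrogens and whose O8 now bears the former H4. The geometries come from B3LYP-D3(BJ)/def2-SVP; the barriers, electronic energies in the gas phase, count from the separated molecules. This step's barrier reads 19.6 kcal/mol at B3LYP-D3(BJ)/def2-SVP and 29.5 kcal/mol at ωB97M-V/def2-TZVP, a move by +9.9 kcal/mol. Over 75 steps of the class, computed alike, that change has a median of +9.1 kcal/mol; its middle eight tenths run from +8.6 kcal/mol to +9.8 kcal/mol: this step lies over the upper end of that span. What to allow for on a next step of this class computed alike: 0.7 kcal/mol around the barrier at B3LYP-D3(BJ)/def2-SVP with the class's median added, as in eight of ten or more of these steps. For this step the sum did not come within the allowance: 28.7 kcal/mol, 0.8 kcal/mol from its barrier at ωB97M-V/def2-TZVP; with nothing added the two barriers lie 9.9 kcal/mol apart; this step is itself among the 75 steps counted.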